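`COCc1ccc[n:4]c1.COC(=O)[CH2:9][Cl:1]`

The forecaster judged C9 an inviting target the moment it saw `COCc1ccc[n:4]c1.COC(=O)[CH2:9][Cl:1]>>COCc1ccc[n+:4]([CH2:9]C(=O)OC)c1.[Cl-:1]`. The step drawn here, read from left to right, is a Menshutkin-type alkylation of an azine at nitrogen by an alkyl halide. Partner A is `COCc1ccc[n:4]c1`, which bears N4, and partner B is `COC(=O)[CH2:9][Cl:1]`, which bears Cl1 and C9.

Before any numbers, the drawing deserves a slow reading. Partner A has a six-membered ring made of five carbons and N4, and its methoxymethyl group stands on the ring carbon next but one to N4. Partner B is a methyl ester, with C9 as a methylene carbon between the carbonyl carbon and Cl1. Across the arrow N4-C9 forms and C9-Cl1 breaks. On the right N4 carries C9 and a positive formal charge, and Cl1 stands alone as chloride with a negative one.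

The forecaster reasoned that C9 was a primary carbon open to approach. It reasoned that the neighbouring ester carbonyl would help the attack along. The forecaster thought the methoxymethyl group would be close to neutral electronically, with a slight push from its alkyl attachment. It concluded that N4 should be about as good a nucleophile as the nitrogen of the bare ring. It judged that the group stood too far from N4 to get in the way. It expected the ester carbonyl to bring the barrier below that of a plain alkyl chloride. The forecaster guessed one figure for the barrier of a moderate nitrogen nucleophile at such a carbon.

Next came the shape of the transition state. The forecaster pictured C9-Cl1 stretched beyond its normal length. It pictured N4-C9 as still long at that point, and it guessed a figure for each of the two bonds. It reasoned that chloride was a good leaving group. It reasoned that the carbonyl would ease the partial charge. The forecaster concluded that the transition state should be central.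

What I want from a calculation of this step is plain: how high the climb is, and then how the saddle point looks. What follows is electronic energy at B3LYP-D3(BJ)/ma-def2-SVP (with p functions on hydrogen) in a conductor-like polarizable continuum model of acetonitrile wherever nothing else is named, with each barrier counted from the separated molecules; the geometries were optimised in that medium too. The path has a single stage. The number I look for is the height of that saddle point. The calculation gives a barrier of 8.0 kcal/mol in electronic energy above the separated molecules at B3LYP-D3(BJ)/ma-def2-SVP (with p functions on hydrogen) in a conductor-like polarizable continuum model of acetonitrile. The blind forecast of 21.0 kcal/mol for the barrier in electronic energy above the separated molecules at B3LYP-D3(BJ)/ma-def2-SVP (with p functions on hydrogen) in a conductor-like polarizable continuum model of acetonitrile lies 13.0 kcal/mol over the calculated value. The step as a whole comes with a reaction energy in electronic energy between the separate, relaxed molecules of the two sides at B3LYP-D3(BJ)/ma-def2-SVP (with p functions on hydrogen) in a conductor-like polarizable continuum model of acetonitrile that comes to -22.8 kcal/mol.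

Now for the cost of getting the two molecules into position. The electronic distortion energy of partner B at B3LYP-D3(BJ)/ma-def2-SVP (with p functions on hydrogen) in a conductor-like polarizable continuum model of acetonitrile, 21.9 kcal/mol, is larger than that of partner A, 0.4 kcal/mol. Against this cost stands an electronic interaction energy of -14.4 kcal/mol between the two distorted partners at the transition state at B3LYP-D3(BJ)/ma-def2-SVP (with p functions on hydrogen) in a conductor-like polarizable continuum model of acetonitrile. The frontier orbitals offer one more reading of the pair, and I take the two molecules in turn. Partner A has the HOMO of partner A at -7.3 eV and the LUMO of partner A at -1.3 eV. Partner B has the HOMO of partner B at -8.1 eV and the LUMO of partner B at -0.5 eV. Across the pair, the gap from the HOMO of partner A to the LUMO of partner B, 6.7 eV, and the gap from the HOMO of partner B to the LUMO of partner A, 6.9 eV, are about the same.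

The geometry is what I would sketch in a notebook, so I start with the new bond between the ring nitrogen and the methylene carbon. The optimised structure has N4-C9 at 2.13 Å at the transition state. The forecast of 2.05 Å for N4-C9 is 0.08 Å shorter than the calculated value and counts as a hit. The same bond comes to N4-C9 at 1.47 Å at the product end of the path. The carbon-chlorine bond begins at C9-Cl1 at 1.82 Å at the reactant end of the path and then stands at C9-Cl1 at 2.26 Å at the transition state. The forecast of 2.35 Å for C9-Cl1 is 0.09 Å longer than the calculated value and counts as a hit.

How far has each bond come, and where has the charge gone? By bond order is meant the Wiberg bond order in the IAO basis, by charge the IAO charge. I take the charges atom by atom, each beside its starting value. The ring nitrogen has a charge of -0.33 e on N4 at the reactant end of the path beside a charge of -0.17 e on N4 at the transition state. The carbon under attack has a charge of -0.25 e on C9 at the reactant end of the path beside a charge of -0.13 e on C9 at the transition state. The departing atom has a charge of -0.13 e on Cl1 at the reactant end of the path beside a charge of -0.55 e on Cl1 at the transition state.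

The bonds themselves come next. Here the calculation has N4-C9 with a bond order of 0.32 and C9-Cl1 with a bond order of 0.50. N4-C9 stands at 33% of its change in bond order, and C9-Cl1 stands at 49% of its change in bond order. On average the two forming and breaking bonds stand at 41% of their change in bond order, and the calculation adds a synchronicity of 0.81 at the transition state. At the transition state, C9-Cl1 is further along than N4-C9. The blind forecast that the transition state would be central holds: the transition state is central. On the same geometries the more reliable ωB97M-V/def2-TZVP gives this step a barrier of 16.1 kcal/mol and a reaction energy of -11.8 kcal/mol.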